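`CC(=O)O[C:4]([CH:1]=[CH2:9])=[CH2:7].CC/[CH:3]=[N:6]/C`

We begin with the ring of six reacting atoms at the saddle point, C7, C4, C1, C9, N6 and C3, and we write the step beside it: `CC(=O)O[C:4]([CH:1]=[CH2:9])=[CH2:7].CC/[CH:3]=[N:6]/C>>CC[C@@H:3]1[CH2:7][C:4](OC(C)=O)=[CH:1][CH2:9][N:6]1C`. The step drawn here, read from left to right, is a hetero-Diels-Alder reaction of a diene with a heterodienophile.

Let us read the left side. In the diene, C7 is a methylene end doubly bonded to C4, C4 carries the acetoxy group through its oxygen, and C1 joins C4 to the second methylene end, C9. In the heterodienophile, C3 is doubly bonded to N6; C3 bears an ethyl group and N6 a methyl group. Two bonds form: C7-C3 closes at one end of the ring and C9-N6 closes at the other. On the way to the right side, C3-N6 drops to a single bond, C7-C4 drops to a single bond, C1-C9 drops to a single bond, and C4-C1 rises to a double bond. The shape of the saddle point is endo, with the ethyl group as the reference.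

We locate that saddle point, and the minima on both sides, at B3LYP-D3(BJ)/def2-SVP, the geometry's own level. Every other level here is a single point on those geometries. How high does the barrier stand at the geometry's own level? What do the other levels give on the same structures? And by how much, and in which direction, does each of them differ from the number we start with?

We fix our bookkeeping now: unless something else is named, barriers are counted from the separated molecules and given in electronic energy, in the gas phase, at B3LYP-D3(BJ)/def2-SVP. On the board goes a barrier of 19.4 kcal/mol at B3LYP-D3(BJ)/def2-SVP in the gas phase, in electronic energy, above the separated molecules. Beneath it we write a barrier of 23.3 kcal/mol at M06-2X/6-311+G(d,p)//B3LYP-D3(BJ)/def2-SVP in the gas phase, in electronic energy, above the separated molecules. The third line carries a barrier of 23.0 kcal/mol at ωB97X-D/def2-SVP//B3LYP-D3(BJ)/def2-SVP in the gas phase, in electronic energy, above the separated molecules.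

Now we turn to the right side, the product `CC[C@@H]1CC(OC(C)=O)=CCN1C`. For the whole step we write down a reaction energy of -33.9 kcal/mol at B3LYP-D3(BJ)/def2-SVP in the gas phase, in electronic energy, between the separate, relaxed molecules of the two sides. Beneath it stands a reaction energy of -35.8 kcal/mol at M06-2X/6-311+G(d,p)//B3LYP-D3(BJ)/def2-SVP in the gas phase, in electronic energy, between the separate, relaxed molecules of the two sides. The third line carries a reaction energy of -41.9 kcal/mol at ωB97X-D/def2-SVP//B3LYP-D3(BJ)/def2-SVP in the gas phase, in electronic energy, between the separate, relaxed molecules of the two sides.

Back to the barriers, each set against the geometry's own level, in the order we wrote them. For the second line, in electronic energy in the gas phase, the change from B3LYP-D3(BJ)/def2-SVP to M06-2X/6-311+G(d,p)//B3LYP-D3(BJ)/def2-SVP raises the barrier, counted from the separated molecules, by 3.9 kcal/mol. For the third line, in electronic energy in the gas phase, the change from B3LYP-D3(BJ)/def2-SVP to ωB97X-D/def2-SVP//B3LYP-D3(BJ)/def2-SVP raises the barrier, counted from the separated molecules, by 3.6 kcal/mol.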